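Which bonds have to be made and broken in `CN(C)C(C)(C)[C:9](N)=[O:2].[H][H]>>CN(C)C(C)(C)[CH:9](N)[OH:2]`, and what does the barrier of this step come to in two kinds of calculation? Sorted by what happens to the bonds, this step stands with steps that start from two molecules, from a public data set, recomputed alike, in which likewise a carbon-hydrogen bond forms, a hydrogen-oxygen bond forms, a hydrogen-hydrogen bond breaks and a carbon-oxygen double bond becomes a single bond. Membership goes by the changing bonds and by which of them share an atom, not by what else the molecules bear; the largest member has 9 non-hydrogen atoms.

The answer starts with the bonds. C9-Ha and O2-Hb form, Hb-Ha breaks, and C9-O2 drops to a single bond. One reactant is a primary amide: C9 is its carbonyl carbon, with three neighbours as drawn, doubly bonded to O2 and singly bonded to an unsubstituted amino nitrogen and to a quaternary carbon. That quaternary carbon bears two methyl groups and a dimethylamino group. The other reactant is dihydrogen, whose two atoms are named Ha and Hb and which has nothing on it beyond the bond between them. Neither reactant bears a formal charge. At the transition state, the reacting atoms C9, O2, Hb and Ha form a ring of four atoms. In the product C9 is a saturated carbon with four neighbours, now bearing Ha beside the amino nitrogen and the quaternary carbon, and O2 is a hydroxyl oxygen bearing Hb.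

Geometries from B3LYP-D3(BJ)/def2-SVP; on them electronic energies in the gas phase, barriers from the separated molecules. +3.1 kcal/mol: by so much this step's barrier moves from B3LYP-D3(BJ)/def2-SVP, 68.8 kcal/mol, to ωB97M-V/def2-TZVP, 71.9 kcal/mol. Eight of ten of the 44 steps of its class computed alike show a move between +0.9 kcal/mol and +3.1 kcal/mol, with a median of +2.1 kcal/mol: this step lies at the upper edge of that span. A next step of this class computed alike: its barrier at B3LYP-D3(BJ)/def2-SVP plus the class's median, give or take 1.2 kcal/mol, is what to expect at ωB97M-V/def2-TZVP: it held in eight of ten or more of these steps. With nothing added this step's barriers at B3LYP-D3(BJ)/def2-SVP and at ωB97M-V/def2-TZVP lie 3.1 kcal/mol apart; the sum with the median, 70.9 kcal/mol, is 1.0 kcal/mol off, within the allowance. The 44 steps counted include this step.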